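`C[N+:3](=[CH2:7])[N-:6]C(=O)C(F)(F)F.CC[C:5]#[CH:1]>>CC[C:5]1=[CH:1][N:6](C(=O)C(F)(F)F)[N:3](C)[CH2:7]1`

`C[N+:3](=[CH2:7])[N-:6]C(=O)C(F)(F)F.FC(F)(F)[C:5]#[CH:1]>>C[N:3]1[CH2:7][C:5](C(F)(F)F)=[CH:1][N:6]1C(=O)C(F)(F)F`

One class holds both reactions shown: taken from left to right as drawn, either one is a 1,3-dipolar cycloaddition of an azomethine imine to an alkyne.

Single change between the two: the ethyl member has an ethyl group on C5 of the alkyne, and the trifluoromethyl member has a trifluoromethyl group on that carbon.

On the left-hand side of each reaction stand two separate molecules. One is the azomethine imine, identical in both members: N3 carries a methyl group and a positive charge and is double-bonded to the methylene carbon C7, while N6 carries a negative charge and the trifluoroacetyl group. The other is the terminal alkyne, with a triple bond C5-C1 and a hydrogen on C1. On the right-hand side stands one molecule, with a five-membered ring of C5, C1, N6, N3 and C7 and no formal charges.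

The right-hand side has two bonds that the left-hand side lacks: C7-C5 forms, and N6-C1 forms. C7-N3 drops to a single bond. C5-C1 is drawn triple on the left and double on the right. No bond is drawn as broken.

The changed group sits directly on C5 on both sides. On the left, C5 is the alkyne carbon bearing it. On the right, C5 is a ring carbon with the new bond to C7 and the double bond to C1. The group is therefore on an atom whose bonds change, and C1 and C7 are next to that atom.

The structures of reactants and products were optimised once, at B3LYP-D3(BJ)/def2-SVP, and both levels use them; lower means more negative or less positive, and a lower member is named only where the two differ by more than 1.0 kcal/mol; the four reaction energies are electronic energies, computed for the gas phase; one definition serves both members: right-hand side less left-hand side, taken between the separate, relaxed molecules of the two sides.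

The ethyl member's reaction energy at M06-2X/def2-TZVP amounts to -55.3 kcal/mol, the trifluoromethyl member's to -63.0 kcal/mol: the trifluoromethyl member is lower in reaction energy by 7.7 kcal/mol.

For the reaction energy at ωB97M-V/def2-TZVP the calculation returns -57.9 kcal/mol for the ethyl member and -65.8 kcal/mol for the trifluoromethyl member; the two differ by 7.9 kcal/mol, with the trifluoromethyl member the lower.

Subtracting the ethyl member's reaction energy from the trifluoromethyl member's gives the energy of a formal exchange: the trifluoromethyl member's reaction forwards, the ethyl member's backwards.

The step from M06-2X/def2-TZVP to ωB97M-V/def2-TZVP changes the reaction energy of the ethyl member by -2.6 kcal/mol and that of the trifluoromethyl member by -2.8 kcal/mol; the difference was -7.7 kcal/mol and becomes -7.9 kcal/mol: a change of 0.2 kcal/mol.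

For this class the count runs over 263 pairs, which draw on 257 reactions: a reaction energy shifts by 3.2 kcal/mol in the median, a difference by 0.3 kcal/mol (sizes only); eight in ten differences change by 0.6 kcal/mol at most; 212 pairs can be ranked at M06-2X/def2-TZVP, and at ωB97M-V/def2-TZVP the ranking is unchanged in 202, reversed in none and lost, as too close, in 10; this pair was itself counted for the class.

If a pair is a new one of this class, the difference at M06-2X/def2-TZVP is kept as the estimate at ωB97M-V/def2-TZVP, with 0.6 kcal/mol either way covering eight cases out of ten; the lower member stays the lower in 202 of 212 pairs that can be ranked; a difference changes by 0.3 kcal/mol in the median, a reaction energy on its own shifts by 3.2 kcal/mol: at least twice as much; what is measured is the change of level, not the error of either level.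

This pair's own difference changes by 0.2 kcal/mol between the two settings, within the rule's 0.6 kcal/mol; the ranking is the same both times: the trifluoromethyl member lies lower at M06-2X/def2-TZVP and at ωB97M-V/def2-TZVP.

How often such an estimate holds was counted on some computed cases of the class; for further cases it may hold less often.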